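The bonds to be made and broken stand in the labelled reaction `CC(=O)/[CH:9]=[CH:4]/C(C)C.C[C:8](=[O:2])[O:10][OH:1]>>CC(=O)[C@H:9]1[C@H:4](C(C)C)[O:1]1.C[C:8]([OH:2])=[O:10]`. C9-O1 forms, C4-O1 forms and H1-O2 forms, while O1-H1 breaks and O1-O10 breaks. C9-C4 drops to a single bond, C8-O2 drops to a single bond, and O10-C8 rises to a double bond. The step drawn here, read from left to right, is an epoxidation of an alkene by a peracid (the Prilezhaev reaction). The product `CC(=O)[C@@H:9]1[O:1][C@H:4]1C(C)C` carries a three-membered ring, and `C[C:8](=[O:10])[OH:2]` has the former H1 on O2. The transition state taken here has the s-cis shape: the oxygen of the non-reacting carbonyl group on C9 lies on the same side of its bond to C9 as the double bond C9-C4. How high is the barrier of this one saddle point? In which kind of energy is it given, and from which starting point is it counted?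

Unless something else is named, barriers are counted from the separated molecules and given in electronic energy, in the gas phase, at ωB97M-V/def2-TZVP//B3LYP-D3(BJ)/def2-SVP. On this convention the calculation gives a barrier of 23.5 kcal/mol above the separated molecules, in electronic energy at ωB97M-V/def2-TZVP//B3LYP-D3(BJ)/def2-SVP in the gas phase. The zero-point correction leaves a barrier of 23.2 kcal/mol above the separated molecules, in electronic energy with zero-point energy at ωB97M-V/def2-TZVP//B3LYP-D3(BJ)/def2-SVP in the gas phase. The enthalpy comes out as a barrier of 23.1 kcal/mol above the separated molecules, in enthalpy at ωB97M-V/def2-TZVP//B3LYP-D3(BJ)/def2-SVP in the gas phase. The free energy of activation is the difference in Gibbs free energy between the transition state and the chosen starting point. Placing the saddle point on that scale yields a barrier of 34.8 kcal/mol above the separated molecules, in free energy (harmonic, 1 atm) at ωB97M-V/def2-TZVP//B3LYP-D3(BJ)/def2-SVP in the gas phase. Another treatment of the low modes yields a barrier of 36.1 kcal/mol above the separated molecules, in free energy (low modes after Grimme, 1 atm) at ωB97M-V/def2-TZVP//B3LYP-D3(BJ)/def2-SVP in the gas phase. A change of standard state leads to a barrier of 32.9 kcal/mol above the separated molecules, in free energy (harmonic, 1 M) at ωB97M-V/def2-TZVP//B3LYP-D3(BJ)/def2-SVP in the gas phase. For the low-mode treatment, the same change leads to a barrier of 34.2 kcal/mol above the separated molecules, in free energy (low modes after Grimme, 1 M) at ωB97M-V/def2-TZVP//B3LYP-D3(BJ)/def2-SVP in the gas phase.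

From where is the barrier counted? The two partners can be taken as separated molecules, or as the complex that they form at the reactant end of the path. Counted from that complex, the saddle point has a barrier of 28.9 kcal/mol above the complex of the two partners, in electronic energy at ωB97M-V/def2-TZVP//B3LYP-D3(BJ)/def2-SVP in the gas phase. On the free-energy scale the complex as starting point gives a barrier of 29.4 kcal/mol above the complex of the two partners, in free energy (harmonic, 1 atm) at ωB97M-V/def2-TZVP//B3LYP-D3(BJ)/def2-SVP in the gas phase. How far apart do the two starting points lie?

Counted from the complex of the two partners the barrier in electronic energy at B3LYP-D3(BJ)/def2-SVP in the gas phase is 8.6 kcal/mol higher than counted from the separated molecules. The depth of the complex is no sharp number here: in a double-zeta basis close partners borrow each other's basis functions, and that lowers both the complex and the transition state by a few kcal/mol against the separated molecules. The path shows a reaction energy that comes to -49.0 kcal/mol between the minima at the two ends of the path, in electronic energy at B3LYP-D3(BJ)/def2-SVP in the gas phase. The step has a reaction energy that comes to -50.1 kcal/mol between the minima at the two ends of the path, in electronic energy at ωB97M-V/def2-TZVP//B3LYP-D3(BJ)/def2-SVP in the gas phase.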